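`CCO[C:5]1=[CH:4][CH:6]=[CH:9][C:2](C)(C)[S:1]1>>CCO[C:5](/[CH:4]=[CH:6]\[CH:9]=[C:2](C)C)=[S:1]`

`C[C:2]1(C)[CH:9]=[CH:6][CH:4]=[C:5](C2CC2)[S:1]1>>C[C:2](C)=[CH:9]/[CH:6]=[CH:4]\[C:5](C1CC1)=[S:1]`

One class holds both reactions shown: taken from left to right as drawn, either one is a six-electron ring opening of a 2H-thiopyran, in which the bond from sulfur to the saturated ring carbon breaks, to an open-chain thiocarbonyl compound with a cis middle double bond.

The ethoxy member and the cyclopropyl member differ in one group, the one on C5: an ethoxy group in the first, a cyclopropyl group in the second. On the left-hand side of each reaction stands a six-membered ring of one sulfur atom and five carbon atoms. In ring order its atoms are S1, C2, C9, C6, C4 and C5; C2 carries two methyl groups, and the ring double bonds are C4-C5 and C9-C6. On the right-hand side stands an open chain with S1 at one end. S1-C2 breaks, and no new pair of atoms is joined. S1-C5 rises to a double bond, as do C2-C9 and C6-C4. C4-C5 drops to a single bond, and so does C9-C6. The varied group stands directly on C5 on both sides, on an atom whose bonds change: on the left-hand side C5 is a ring carbon, and on the right-hand side it is the thiocarbonyl carbon. The ethoxy member joins its group to C5 through oxygen, the cyclopropyl member through a carbon of the cyclopropyl ring. C5 is bonded to S1, one end of the broken bond.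

One definition serves both members: right-hand side less left-hand side, taken between the reactant and the product, each at its lowest located minimum; what is compared throughout is the electronic reaction energy in the gas phase; which member has the lower, that is the more negative, reaction energy is said only for differences above 1.0 kcal/mol; structures are not part of the comparison: reactants and products are those optimised at B3LYP-D3(BJ)/def2-SVP for both levels.

The reaction energies at B3LYP/def2-SVP are -5.0 kcal/mol (the ethoxy member) and 5.9 kcal/mol (the cyclopropyl member): a difference of 10.9 kcal/mol, and the ethoxy member lies lower.

Taken at B3LYP-D3(BJ)/def2-SVP, the reaction energy is -1.3 kcal/mol in the ethoxy member's case and 10.0 kcal/mol in the cyclopropyl member's; the ethoxy member's reaction energy is the lower of the two, by 11.3 kcal/mol.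

The difference, the cyclopropyl member's reaction energy less the ethoxy member's, is itself a reaction energy: that of a formal exchange, the cyclopropyl member's reaction run forwards and the ethoxy member's run backwards.

As the level changes, the ethoxy member's reaction energy shifts by +3.7 kcal/mol, the cyclopropyl member's by +4.1 kcal/mol; that takes the difference from +10.9 kcal/mol to +11.3 kcal/mol: a change of 0.4 kcal/mol.

Within the class (263 counted pairs from 242 reactions), the median shift of a reaction energy is 3.0 kcal/mol in size, the median change of a difference 0.3 kcal/mol; eight in ten differences change by 1.5 kcal/mol or less; of 220 pairs with a lower member at B3LYP/def2-SVP, that member is still the lower at B3LYP-D3(BJ)/def2-SVP in 215, the other one in none, and the call is too close in 5; this pair is one of the pairs counted for the class.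

For a pair of the class that was not counted, no correction is applied: the difference at B3LYP/def2-SVP is taken over at B3LYP-D3(BJ)/def2-SVP, and eight times out of ten that misses by 1.5 kcal/mol or less; in 215 of the 220 ranked pairs the lower member stays the same; single reaction energies are shifted at least twice as much, 3.0 kcal/mol against 0.3 kcal/mol in the median; the counts compare one setting with the other and give no verdict on either level.

Carried over unchanged, this pair's difference would be off by 0.4 kcal/mol, within the 1.5 kcal/mol allowed; the ranking is the same both times: the ethoxy member lies lower at B3LYP/def2-SVP and at B3LYP-D3(BJ)/def2-SVP.

How often such an estimate holds was counted on some computed cases of the class; for further cases it may hold less often.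

The reaction energies are better taken from ωB97M-V/def2-TZVP, which on the same geometries gives +5.5 kcal/mol for the ethoxy member and +16.9 kcal/mol for the cyclopropyl member. In electronic energy the step for the ethoxy member is therefore uphill, not downhill.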